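What sits on and next to the reacting atoms in this step, `C[C:7](=[O:5])[N:8](C=O)[CH3:6]>>C/[C:7]([O:5][CH3:6])=[N:8]\C=O`? What changes in this step is this: a carbon-oxygen bond forms, a carbon-nitrogen bond breaks, a carbon-nitrogen single bond becomes a double bond and a carbon-oxygen double bond becomes a single bond; the class of this step holds steps that start from one molecule, taken from two public data sets and computed anew, that share one pattern of such changes with it. In the steps of one class the same bonds change and the same ones share an atom; the members have at most 10 non-hydrogen atoms.

The reactant is an imide. N8 stands between two carbonyl carbons and bears three carbon substituents: the methyl group C6, a formyl group and C7, the carbon of an acetyl group. C7 carries the doubly bonded O5 and a methyl group of its own, and a single bond joins it to N8. O5 has no bond other than the one to C7, and C6 has three hydrogens and its one bond to N8.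

Which bonds carry the methyl group across? C6-N8 breaks and a new bond C6-O5 forms, in one step from nitrogen to oxygen. N8-C7 rises to a double bond and C7-O5 drops to a single bond.

What shape do the reacting atoms take at the saddle point? There C6, O5, C7 and N8 form a ring of four atoms.

What is new in the product? It is an imidate, with a methoxy group on C7 and the formyl group as the one substituent on N8 beside the new double bond.

Counted from the minimum at the reactant end of the path: electronic energies, gas phase, geometries from B3LYP-D3(BJ)/def2-SVP throughout.

This step's barrier is 73.3 kcal/mol at B3LYP-D3(BJ)/def2-SVP and 74.7 kcal/mol at ωB97M-V/def2-TZVP: it moves by +1.4 kcal/mol. In its class, 122 steps computed alike, the same change comes to -1.3 kcal/mol in the median and to between -2.6 kcal/mol and +2.0 kcal/mol in eight of ten: this step lies inside that span. A median move of -1.3 kcal/mol is less than the scatter around it: the allowance counts for more than the median; for a next step computed alike expect the barrier at ωB97M-V/def2-TZVP within 3.3 kcal/mol of its barrier at B3LYP-D3(BJ)/def2-SVP plus the class's median: in the class itself that held for eight of ten or more of the steps. This step's own barriers, 73.3 kcal/mol at B3LYP-D3(BJ)/def2-SVP and 74.7 kcal/mol at ωB97M-V/def2-TZVP, differ by 1.4 kcal/mol; with the median added the sum reads 72.0 kcal/mol and misses by 2.7 kcal/mol: within the allowance; here the barrier at B3LYP-D3(BJ)/def2-SVP taken as it is lies nearer than the sum. This step is one of the 122 steps counted.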